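`C=[C:4](/[CH:5]=[CH:1]\C)[N:8](N)O`

An amino group and a hydroxy group sit on the reacting nitrogen N8, and a methyl group sits on the reacting carbon C1, in the step drawn as `C=[C:4](/[CH:5]=[CH:1]\C)[N:8](N)O>>C=[C:4]1[CH-:5][C@@H:1](C)[N@+:8]1(N)O`. The bonds that change in this step: a carbon-nitrogen bond forms and a carbon-carbon double bond becomes a single bond; the members of its class, steps that start from one molecule, drawn from a public data set and recomputed here, share this pattern. The sorting looks at the changing bonds and at which of them share an atom, at nothing beyond in the molecule; the members hold up to 10 non-hydrogen atoms. The reactant is an open-chain conjugated diene with one nitrogen substituent: a methylene end is double-bonded to C4, C4 is singly bonded to C5, and C5 is double-bonded to C1. C5 and C1 each carry one hydrogen, and the C5-C1 double bond is drawn with C4 and the methyl group on the same side. C4 bears N8, which has three single bonds, to C4, to the amino nitrogen and to the hydroxy oxygen, and carries no formal charge. N8 and C1 are the two ends of the chain N8, C4, C5, C1. The new bond N8-C1 forms, and C5-C1 drops to a single bond. The product holds a four-membered ring of N8, C4, C5 and C1, with the methylene end on C4. N8 now bears a formal positive charge, C5 bears a formal negative charge, and C1 and N8 are both drawn as stereocentres. Measured from the minimum at the reactant end of the path, the two barriers share one level, B3LYP-D3(BJ)/def2-SVP in the gas phase, which also gave geometries and harmonic frequencies; in this class one molecule passes through the saddle point. No vibration is ever at rest; what all of them keep at absolute zero is the zero-point energy, and its change enters the barrier. This step has an electronic barrier of 66.1 kcal/mol; with zero-point energy it stands at 63.6 kcal/mol: a correction of -2.5 kcal/mol. Over 77 counted steps of the class: a median correction of -2.0 kcal/mol, -2.7 kcal/mol to -1.3 kcal/mol for four in five; this step's correction lies inside that range. An estimate for a further step of the class: its electronic barrier with 2.0 kcal/mol taken off, give or take 0.7 kcal/mol; at least four counted steps in five bear that out. Here: 66.1 kcal/mol less 2.0 kcal/mol leaves 64.1 kcal/mol, against 63.6 kcal/mol computed: 0.5 kcal/mol apart, inside the margin.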